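The reactant `C#C[C:7]#[C:3][C@@H:2]1[O:1][CH2:8]1` is a three-membered ring of C2, O1 and C8. C8 is a methylene group bonded to C2 and O1. C2 carries one hydrogen and a chain of four carbon atoms, in which C3 is attached to C2, C7 is joined to C3 by a triple bond, and a terminal ethynyl group sits on C7. The product `C#C[C:7]1=[C:3]=[CH:2][O:1][CH2:8]1` is a five-membered ring made of C7, C3, C2, O1 and C8, and the ethynyl group still stands on C7. Reading one drawing against the other, C7-C8 forms and C2-C8 breaks. O1 keeps both of its carbon neighbours throughout. The reacting atoms C2, C3, C7 and C8 close a ring of four atoms at the transition state, so the methylene carbon moves from one end of a three-carbon unit to the other.

From the structures alone, the forecaster reasoned that the bond inside the small ring would stretch ahead of everything else. It reasoned that the opened species would be stabilised by the conjugated carbon chain on C2. The forecaster thought that C8 stands too remote from C7 in the reactant for the new bond to develop alongside the cleavage. The path was therefore expected to run in two stages, with a flat opened region that would precede ring closure. The forecaster judged the five-membered product to be costly in energy, so the transition state should lie late. For the height of the climb, the forecaster assumed that the price of cleaving a carbon-carbon bond would be only partly repaid by the opening of the small ring and by conjugation.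

Following the path calls for two conventions. For the energies, barriers are counted from the minimum at the reactant end of the path; unless something else is named they are given in electronic energy, in the gas phase, at B3LYP-D3(BJ)/def2-SVP. For the bonds, by bond order is meant the Wiberg bond order in the IAO basis, by charge the IAO charge.

The place to look on the reactant side is the pair of distances from C8 to its old and its new partner: at 25% of the stretch of the path in which the bonds change the electronic energy at B3LYP-D3(BJ)/def2-SVP in the gas phase is 76.5 kcal/mol above the minimum at the reactant end of the path, with C7-C8 at 2.17 Å (bond order 0.15), C2-C8 at 1.65 Å (0.65). The top of the path comes next, and the calculation gives a barrier of 82.7 kcal/mol in electronic energy above the minimum at the reactant end of the path at B3LYP-D3(BJ)/def2-SVP in the gas phase. A single-point refinement on the same geometry gives a barrier of 77.9 kcal/mol in electronic energy above the minimum at the reactant end of the path at ωB97M-V/def2-TZVP//B3LYP-D3(BJ)/def2-SVP in the gas phase. On the height of the climb, the blind forecast of 50.0 kcal/mol for the barrier in electronic energy above the minimum at the reactant end of the path at B3LYP-D3(BJ)/def2-SVP in the gas phase came out 32.7 kcal/mol too low.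

Where on the path does this top stand? According to the calculation, the transition state lies at 47% of the stretch of the path in which the bonds change. On its position, the blind forecast that the transition state would be late does not hold: judged by how far the bond changes have come, the transition state is central.

How do the two bonds at C8 share the path? For the one that is given up, the calculation finds that C2-C8 is half changed at 39% of the stretch of the path in which the bonds change. For the one that is made, C7-C8 is half changed at 58% of that stretch. On the sequence, the blind forecast that C2-C8 would change before C7-C8 along the path has the numbers leaning in its favour: they put C2-C8 ahead, though not by enough on every measure for a firm call. On the shape of the path, the forecast that the path would run in two stages does not hold: along the path the bonds change in one stage.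

What remains is the product end, where the same two distances from C8 are the thing to inspect: at 97% of the stretch of the path in which the bonds change the electronic energy at B3LYP-D3(BJ)/def2-SVP in the gas phase is 52.4 kcal/mol above the minimum at the reactant end of the path, with C7-C8 at 1.61 Å (bond order 0.91), C2-C8 at 2.04 Å (0.04).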